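Question: what happens to the atoms and bonds in the step `Br[C:2]#[N+:1][O-:8].COC(=O)[C:5]#[C:3]C(F)(F)F>>COC(=O)[c:5]1[o:8][n:1][c:2](Br)[c:3]1C(F)(F)F`, and how high is its barrier?

The ring of reacting atoms at the saddle point has five atoms, C2, N1, O8, C5 and C3, drawn from two molecules, `[O-][N+]#CBr` and `COC(=O)C#CC(F)(F)F`. As drawn, from left to right, this step is a 1,3-dipolar cycloaddition of a nitrile oxide to an alkyne.

The nitrile oxide brings three reacting atoms in a row: C2, N1 and O8. C2 carries the bromine atom and is joined to N1 by a triple bond. N1 carries a formal positive charge and is joined by a single bond to O8, which carries a formal negative charge. The ends of this unit are C2 and O8, with N1 between them.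

The alkyne brings two reacting atoms, C3 and C5, joined by a triple bond. Neither carries hydrogen: C3 carries the trifluoromethyl group, and C5 carries the methyl ester group, attached through its carbonyl carbon. The two ends of the alkyne are different, and the drawn product says which end meets which.

Two bonds form, and none breaks as drawn. C2-C3 forms as a new carbon-carbon bond, joining the bromine-bearing carbon to the carbon with the trifluoromethyl group. O8-C5 forms as a new carbon-oxygen bond, joining the oxygen to the carbon with the ester group. C2-N1 drops to a double bond, and C3-C5 drops to a double bond. The product `COC(=O)[c:5]1[o:8][n:1][c:2](Br)[c:3]1C(F)(F)F` is a neutral isoxazole, its ring closed by the two new bonds, with bromine on C2, the trifluoromethyl group on C3 and the methyl ester group on C5.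

In this class two molecules meet at the saddle point; level, geometries and harmonic frequencies: B3LYP-D3(BJ)/def2-SVP, gas phase; both barriers count from the separated molecules. Vibrations keep half a quantum each even at absolute zero: the zero-point energy; its change on the way to the saddle point goes into the barrier. A correction of +0.4 kcal/mol leads from 3.9 kcal/mol in electronic energy to 4.3 kcal/mol with zero-point energy. In the 118 reactions counted for this class the median correction is +0.6 kcal/mol, four in five from +0.3 kcal/mol to +1.0 kcal/mol. What to try on a further reaction of the class: add 0.6 kcal/mol, allow a margin of 0.4 kcal/mol; at least four cases in five stayed inside that. Here: 4.5 kcal/mol by the sum, 4.3 kcal/mol by the calculation: 0.2 kcal/mol apart, inside the margin.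

How often such an estimate holds was counted on some computed cases of the class; for further cases it may hold less often.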